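The dimethoxymethyl member: `C=C[N:4]=[N+:1]=[N-:2].COC(C[C:7]#[CH:5])OC>>C=C[n:4]1[n:1][n:2][c:7](CC(OC)OC)[cH:5]1`

The trifluoromethoxy member: `C=C[N:4]=[N+:1]=[N-:2].FC(F)(F)OC[C:7]#[CH:5]>>C=C[n:4]1[n:1][n:2][c:7](COC(F)(F)F)[cH:5]1`

As drawn, from left to right, either reaction is a 1,3-dipolar cycloaddition of an azide to an alkyne.

The two structures differ at one place: the methylene on the alkyne carries a dimethoxymethyl group in the dimethoxymethyl member and a trifluoromethoxy group in the trifluoromethoxy member. The azide partner is the same molecule in both reactions, a vinyl azide: a vinyl group stands on N4, N1 is the central nitrogen with its formal positive charge, and N2 is the terminal nitrogen with its formal negative charge. The other partner in each case is a terminal alkyne, with C5 bearing the hydrogen and C7 bearing the methylene. In both reactions two bonds form, N4-C5 and N2-C7, and no bond breaks as drawn. The changed group stands on neither reacting carbon: the methylene is bonded to C7, and the group stands on that methylene, one atom away from C7. In the dimethoxymethyl member the group is attached through a carbon that bears two methoxy groups; in the trifluoromethoxy member it is attached through an oxygen that bears a trifluoromethyl group. Each product is a five-membered ring of N4, N1, N2, C7 and C5, with the vinyl group on N4, the hydrogen on C5, and the methylene with its group on C7.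

Each structure is the one optimised at B3LYP-D3(BJ)/def2-SVP, whatever the level of its energy; for either member a barrier is the height above the separated molecules; every barrier below is an electronic energy in the gas phase; no lower barrier is named where the two lie within 1.0 kcal/mol. At B3LYP-D3(BJ)/def2-SVP the barrier is 14.3 kcal/mol for the dimethoxymethyl member and 12.2 kcal/mol for the trifluoromethoxy member; between the two lies a gap of 2.1 kcal/mol, the trifluoromethoxy member being the lower. At ωB97M-V/def2-TZVP one finds a barrier of 20.5 kcal/mol for the dimethoxymethyl member and of 18.4 kcal/mol for the trifluoromethoxy member: the trifluoromethoxy member has the lower barrier, by 2.1 kcal/mol. Set against B3LYP-D3(BJ)/def2-SVP, ωB97M-V/def2-TZVP moves the dimethoxymethyl member's barrier by +6.2 kcal/mol and the trifluoromethoxy member's by +6.2 kcal/mol: taken as the trifluoromethoxy member's barrier less the dimethoxymethyl member's, the gap is -2.1 kcal/mol before the change and after, the same to the tenth. Taking the counted pairs of the class together, 697 pairs of 504 reactions, a gap moves by 0.3 kcal/mol in the median where a barrier moves by 6.0 kcal/mol (sizes alone), and by 0.7 kcal/mol or less in eight pairs of ten; the order that is called at B3LYP-D3(BJ)/def2-SVP, in 370 pairs, stands at ωB97M-V/def2-TZVP in 315, is turned round in 1 and is too close to call in 54; this pair is among those counted. For a further pair of this class, the estimate of the gap at ωB97M-V/def2-TZVP is the gap at B3LYP-D3(BJ)/def2-SVP, to within 0.7 kcal/mol in eight cases of ten; a barrier by itself moves by 6.0 kcal/mol in the median, at least twice as far as a gap (0.3 kcal/mol); how true either level is lies outside these numbers. For this pair the gap's move is 0.0 kcal/mol: within the 0.7 kcal/mol that covers eight cases of ten; the order of the two holds, with the trifluoromethoxy member the lower at B3LYP-D3(BJ)/def2-SVP as at ωB97M-V/def2-TZVP.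

How often such an estimate holds was counted on some computed cases of the class; for further cases it may hold less often.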